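Question: how high a barrier can be set for the closure of `Cc1oc(O)cc1O` to `CC12OC1(O)C=C2O` from reactions that change the same bonds, and how does that figure stand beside the calculation for the case itself?

Answer. Begin with the bonds, read from the labelled drawing `C[c:2]1o[c:1](O)[cH:6][c:3]1O>>C[C:2]12O[C:1]1(O)[CH:6]=[C:3]2O`. One bond forms, C1-C2, and the drawing shows nothing that breaks. C1 and C2 are the two ring carbons on either side of the ring oxygen in the reactant. Once they are joined, they close a ring of three atoms with that oxygen, and a ring of four carbons with C3 and C6. The reacting atoms form the ring of four carbons at the saddle point; the ring of three atoms runs through the oxygen, which is a spectator. The double bonds move as well. C1-C6 drops to a single bond, C2-C3 drops to a single bond, and C3-C6 rises to a double bond. C2 bears the methyl group; C1 and C3 bear one hydroxyl group apiece, and C6 bears a hydrogen. Which other reactions change the same bonds?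

What makes these reactions one class: C1-C2 forms, and C1-C6 and C3-C6 and C2-C3 change their bond order; one reactant molecule; the RGD1 data set, computed anew at B3LYP-D3(BJ)/def2-SVP. Nothing else is shared by rule. The numbers of the class are counted over the 39 reactions of this class from the RGD1 data set that we have computed anew, each with a path of our own that joins its two ends.

The geometry comes before the energies. How close do C1 and C2 stand at the saddle point when the new bond closes? Across the collected saddle points the calculations give a median C1-C2 length of 1.86 Å at the transition states of the class. The spread is marked by a 10th-percentile C1-C2 length of 1.82 Å and a 90th-percentile C1-C2 length of 1.94 Å. What does that say for the present molecule before its own saddle point is looked at? For the distance, the class card's estimate of 1.86 Å for C1-C2 at the transition state, made without this reaction, came out 0.03 Å too long. The optimised saddle point of this reaction has C1-C2 measuring 1.83 Å at the transition state. As to its place along the path, this is an early transition state.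

Now the height of the climb. On the convention, what follows is electronic energy at ωB97M-V/def2-TZVP on geometries from B3LYP-D3(BJ)/def2-SVP in the gas phase wherever nothing else is named, with each barrier counted from the minimum at the reactant end of the path. The anchor is a median barrier of the class of 86.2 kcal/mol in electronic energy above the minimum at the reactant end of the path. Toward the upper end of the distribution stands a 90th-percentile barrier of the class of 91.3 kcal/mol. How does the median serve when it is carried over to one molecule? For the present case, the class card's estimate of 86.3 kcal/mol for the barrier in electronic energy above the minimum at the reactant end of the path at ωB97M-V/def2-TZVP//B3LYP-D3(BJ)/def2-SVP in the gas phase, made without this reaction, came out 9.0 kcal/mol too high. How reliable is such a carried-over figure across the set? The test of the card on itself yields a mean absolute error of 5.7 kcal/mol for the card's own estimate of the barrier in electronic energy (the median of the other members), each member left out in turn. On the same test, for 23% of the members the left-out estimate lies within two kcal/mol of the calculated barrier.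

What remains is the case's own result, obtained from its own path between reactant and bicyclic product. The product end of that path lies at a reaction energy of 56.5 kcal/mol in electronic energy between the minima at the two ends of the path at ωB97M-V/def2-TZVP//B3LYP-D3(BJ)/def2-SVP in the gas phase. For the climb from `Cc1oc(O)cc1O` to the saddle point the calculation finds a 77.3 kcal/mol barrier in electronic energy above the minimum at the reactant end of the path at ωB97M-V/def2-TZVP//B3LYP-D3(BJ)/def2-SVP in the gas phase.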